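Take a look at the first member as drawn, `c1ccc([CH:5]=[N+:3]=[N-:7])cc1.COC(=O)OC[C:9]#[CH:1]>>COC(=O)OC[C:9]1=[CH:1][N:7]=[N:3][C@H:5]1c1ccccc1`. What sits on the reacting atoms? C5 carries a phenyl ring and one hydrogen, and it is bonded to N3, which in turn is bonded to the end nitrogen N7. That is the diazo partner, the same in all five members, and you can see it on its own in `[N-]=[N+]=Cc1ccccc1`. On the other partner, `[CH:1]#[C:9]COC(=O)OC`, the triple bond runs from C1, which carries a single hydrogen, to C9, which carries a methylene group. On that methylene stands the methoxycarbonyloxy group.

What has to happen? Two bonds form: C5-C9 and N7-C1. The reacting atoms make a ring of five atoms at the transition state, and you find that ring closed in the product, `COC(=O)OC[C:9]1=[CH:1][N:7]=[N:3][C@H:5]1c1ccccc1`. C5-N3 drops to a single bond, and the triple bond C9-C1 ends up as a double bond inside the ring. Every member does this with the same labelled atoms.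

Where, then, do the members differ? In one place: the group on the methylene next to C9. You can sort them into three groups by what is bonded to that methylene. In the methoxycarbonyloxy and ethoxy members it is an oxygen. The ethoxy partner, `C#CCOCC`, has an ethyl group on that oxygen, and the methoxycarbonyloxy partner has a carbonyl carbon there. In the methoxymethyl member, `C#CCCOC`, it is a second methylene, and the ether oxygen sits on that second methylene. In the 3-furyl and oxazol-2-yl members a five-membered ring is attached through a ring carbon. Compare `C#CCc1ccoc1` with `C#CCc1ncco1`: the attachment carbon of the oxazol-2-yl ring sits between the ring nitrogen and the ring oxygen, and that of the 3-furyl ring has carbon on both sides.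

What would you forecast from these drawings alone? A blind forecaster argued from the structures like this. The forecaster reasoned that the diazo partner with its phenyl group would donate electron density into the alkyne, and that anything pulling density out of the triple bond would lower the barrier. The forecaster expected that the methoxycarbonyloxy member would have the lowest barrier, because its oxygen on the methylene and its carbonyl should drain the alkyne the most. It expected that the ethoxy member would sit above it, because the same oxygen without a carbonyl should withdraw less. It judged that the oxazol-2-yl member would come third, because its ring should withdraw through the methylene less strongly than a directly bonded oxygen. It thought that the 3-furyl member would fall behind that, because its ring should withdraw only weakly. It expected that the methoxymethyl member would have the highest barrier of the five, because its alkyne should see essentially an alkyl chain.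

Now to the calculation. Energies are given in electronic energy at ωB97M-V/def2-TZVP//B3LYP-D3(BJ)/def2-SVP in the gas phase and a barrier is counted from the separated molecules, unless something else is named. How high are the five barriers? The blind forecast that the barriers would rise in the order the methoxycarbonyloxy member, the ethoxy member, the oxazol-2-yl member, the 3-furyl member and the methoxymethyl member holds as far as the calculation tells them apart: in rising order of the barrier in electronic energy above the separated molecules at ωB97M-V/def2-TZVP//B3LYP-D3(BJ)/def2-SVP in the gas phase: the oxazol-2-yl member, 13.4 kcal/mol, and the ethoxy member, 14.1 kcal/mol, and the methoxycarbonyloxy member, 14.3 kcal/mol, about the same; the 3-furyl member, 16.2 kcal/mol; the methoxymethyl member, 18.4 kcal/mol. Across the five, you are looking at a range of 5.0 kcal/mol between the lowest and the highest value of the barrier in electronic energy above the separated molecules at ωB97M-V/def2-TZVP//B3LYP-D3(BJ)/def2-SVP in the gas phase in the series.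

Next, step inside the transition states. Charges are IAO charges and bond orders are Wiberg bond orders in the IAO basis, at B3LYP-D3(BJ)/def2-SVP. The transition state is early in all five members. Where do the two forming bonds stand there? The optimised structures have C5-C9 at 2.27 Å and N7-C1 at 2.25 Å at the transition state of the methoxycarbonyloxy member, C5-C9 at 2.28 Å and N7-C1 at 2.23 Å at the transition state of the methoxymethyl member and C5-C9 at 2.24 Å and N7-C1 at 2.27 Å at the transition state of the ethoxy member. For the two members with a ring on the methylene you read C5-C9 at 2.26 Å and N7-C1 at 2.24 Å at the transition state of the 3-furyl member and C5-C9 at 2.26 Å and N7-C1 at 2.25 Å at the transition state of the oxazol-2-yl member.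

Turn now from distance to bond order. The two forming bonds have made 27% of their change in bond order on average at the transition state of the methoxycarbonyloxy member, and the two forming bonds have made 28% of their change in bond order on average at the transition state of the methoxymethyl member. Likewise, the two forming bonds have made 27% of their change in bond order on average at the transition state of the ethoxy member; the two forming bonds have made 28% of their change in bond order on average at the transition state of the 3-furyl member; the two forming bonds have made 27% of their change in bond order on average at the transition state of the oxazol-2-yl member. Does one forming bond run in front in the methoxymethyl and ethoxy members? At the transition state of the methoxymethyl member, C5-C9 and N7-C1 are about equally far along, and C5-C9 and N7-C1 are about equally far along at the transition state of the ethoxy member. How evenly do the bonds change across the series? You find a synchronicity of 0.93 at the transition state of the methoxycarbonyloxy member, a synchronicity of 0.95 at the transition state of the methoxymethyl member and a synchronicity of 0.93 at the transition state of the ethoxy member. The ring-bearing pair has a synchronicity of 0.95 at the transition state of the 3-furyl member and a synchronicity of 0.94 at the transition state of the oxazol-2-yl member.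

Now the reaction energies, from the separate partners to the closed ring. Start with a reaction energy for the methoxycarbonyloxy member of -56.9 kcal/mol in electronic energy between the separate, relaxed molecules of the two sides at ωB97M-V/def2-TZVP//B3LYP-D3(BJ)/def2-SVP in the gas phase. Beside it, write down a reaction energy for the methoxymethyl member of -54.0 kcal/mol in electronic energy between the separate, relaxed molecules of the two sides at ωB97M-V/def2-TZVP//B3LYP-D3(BJ)/def2-SVP in the gas phase. Your third entry is a reaction energy for the ethoxy member of -54.9 kcal/mol in electronic energy between the separate, relaxed molecules of the two sides at ωB97M-V/def2-TZVP//B3LYP-D3(BJ)/def2-SVP in the gas phase. The drawings with a ring on the methylene begin with a reaction energy for the 3-furyl member of -54.7 kcal/mol in electronic energy between the separate, relaxed molecules of the two sides at ωB97M-V/def2-TZVP//B3LYP-D3(BJ)/def2-SVP in the gas phase. Then comes a reaction energy for the oxazol-2-yl member of -55.9 kcal/mol in electronic energy between the separate, relaxed molecules of the two sides at ωB97M-V/def2-TZVP//B3LYP-D3(BJ)/def2-SVP in the gas phase. Does the reaction energy go along with the barrier here?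

Among the five members, in every pair that differs in both, the lower barrier in electronic energy above the separated molecules at ωB97M-V/def2-TZVP//B3LYP-D3(BJ)/def2-SVP in the gas phase goes with the lower reaction energy between the separate, relaxed molecules of the two sides; in three further pairs the barrier differs though the reaction energy does not.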